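What could be seen before any calculation, and what could not? The forecaster had the drawn structures: the alkene `C[C:3](C)=[CH2:6]`, the aldehyde `[H]/N=C(\N)[CH:7]=O` and the single product `[H]/N=C(\N)[C:7](=O)[CH2:6][CH:3](C)C`. It also had the changes in bonding. C3-H7 forms, C6-C7 forms, and C7-H7 breaks. The alkene bond C3-C6 drops to a single bond. The four reacting atoms make a ring of four atoms at the transition state. Heights and distances were hidden from it.

How would one reason from that alone? The forecaster reasoned that a sigma bond adding to a pi bond in so small a ring should have poor orbital overlap. It therefore expected a very high barrier. The forecaster mistakenly thought that neither a proton-like nor a hydride-like hydrogen would be helped by the alkene's substitution, which in fact stabilises positive charge on C3 and so helps a hydride-like one. On that premise, the two methyl groups on C3 were expected to give little electronic aid. The forecaster judged that the amidine group next to C7 might steady developing acyl character slightly, but that this would not alter the estimate. On geometry, the forecaster pictured H7 substantially detached from C7 and bridging toward C3. It expected the carbon-carbon bond to be partly made. With both changes pictured at about the middle of their change, the forecaster concluded that the transition state should be central.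

The saddle point and the energies are the RGD1 data set's: electronic energies at B3LYP-D3/TZVP in the gas phase, each side as the set optimised it, each molecule on its own. The set assigned the saddle point to this reaction with a trained classifier and reports no path followed from it at a DFT level. Bond orders (Wiberg, IAO basis) and IAO charges are ours, at B3LYP-D3(BJ)/def2-SVP on the set's geometries.

What has to be known to begin with? The distance between the two carbon atoms that join. The optimised saddle point has C6-C7 measuring 1.63 Å at the transition state. On that distance, the forecast of 1.95 Å for C6-C7 was 0.32 Å too long.

Next, where does the hydrogen sit relative to its donor carbon? The geometry shows C7-H7 measuring 1.20 Å. The forecast of 1.50 Å for C7-H7 was 0.30 Å too long. The other side of the hydrogen needs a number too, and the same structure has C3-H7 measuring 1.79 Å.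

Do lengths alone say how much bonding there is? Bond orders answer that directly. The analysis assigns C6-C7 with a bond order of 0.78 and C7-H7 with a bond order of 0.69. The alkene bond appears as C3-C6 with a bond order of 1.12.

How much of each bond's change do these values represent? As shares: C6-C7 has made 78% of its change in bond order, and C7-H7 has made 23% of its change in bond order. For the new bond to hydrogen, C3-H7 has made 17% of its change in bond order. Comparing the two forming bonds, C6-C7 is further along than C3-H7 at the transition state. One figure for the evenness of the changes is a synchronicity of 0.52 at the transition state. On average the three forming and breaking bonds stand at 40% of their change in bond order at the transition state. Regarding the position of the saddle point, the blind forecast that the transition state would be central does not hold: the transition state is early.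

What remains is energy, taken from the two sides. The calculation returns a -24.5 kcal/mol reaction energy. For the back reaction it has a 65.4 kcal/mol reverse barrier above the product. How high is the forward climb? The answer is a 40.9 kcal/mol barrier above the separate reactants. Against that figure, the blind forecast of 78.0 kcal/mol for the barrier was 37.1 kcal/mol too high.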